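The anion `[CH3:2][C:3](=O)[N-:1][O:6][C:4](=O)c1ccc(Cl)cc1` carries its formal negative charge on N1, and two groups flank that nitrogen. On one side stands the carbonyl carbon C3, which bears the methyl carbon C2. On the other side stands O6, which is bonded to a second carbonyl carbon, C4, and C4 in turn bears a para-chlorophenyl ring. The whole change, with the reacting atoms labelled, is `O=[C:3]([CH3:2])[N-:1][O:6][C:4](=O)c1ccc(Cl)cc1>>O=[C:3]=[N:1][CH3:2].O=[C:4](c1ccc(Cl)cc1)[O-:6]`. The step drawn here, read from left to right, is a Lossen rearrangement of an O-acyl hydroxamate anion to an isocyanate and a carboxylate ion.

Three bonds are marked in the drawing: C2-N1 forms, while C2-C3 and N1-O6 break. The methyl group therefore moves from C3 to N1, and C3-N1 rises to a double bond in the product. The fragment around C4 leaves with O6 as the carboxylate ion. Charges are IAO charges and bond orders are Wiberg bond orders in the IAO basis, at B3LYP-D3(BJ)/ma-def2-SVP (with p functions on hydrogen).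

From these structures, what should happen at the saddle point? The forecaster reasoned that the negative charge would have to flow from N1 into the breaking nitrogen-oxygen bond. It expected the departure of O6 to lead the event. It reasoned that a methyl group would migrate poorly, so that C2-C3 should lag behind. The forecaster expected both breaking bonds to be stretched at the transition state, with N1-O6 further along than C2-C3. It reasoned that the barrier would carry the mark of this poor migration.

The path starts with C2-C3 measuring 1.52 Å at the reactant end of the path and N1-O6 measuring 1.46 Å. At the other end of the path stands C2-N1 measuring 1.43 Å at the product end of the path. How long are the three bonds at the saddle point? The optimised structure has C2-N1 at 2.02 Å and C2-C3 at 1.71 Å and N1-O6 at 2.19 Å at the transition state. For the bond to the migrating carbon, the forecast of 1.85 Å for C2-C3 is 0.14 Å longer than the calculated value and counts as a hit. The forecast of 2.05 Å for N1-O6 is 0.14 Å shorter than the calculated value and counts as a hit.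

How far has each bond come in electronic terms? The saddle point has a bond order of 0.34 for C2-N1, a bond order of 0.58 for C2-C3 and a bond order of 0.22 for N1-O6. Two neighbouring bonds, unmarked in the drawing as forming or breaking, stand at a bond order of 1.72 for C3-N1 and a bond order of 1.40 for O6-C4. N1-O6 has covered 75% of the way to its product bond order, and C2-C3 has covered 41% of the way to its product bond order. C2-N1 has covered 33% of the way to its product bond order. The blind forecast that N1-O6 would be further along than C2-C3 at the transition state holds: N1-O6 is further along than C2-C3 at the transition state. As for the sequence along the path, along the path N1-O6 changes before C2-N1.

What do the two ends of the breaking nitrogen-oxygen bond carry? The path starts with -0.41 e on N1 at the reactant end of the path and -0.28 e on O6. The saddle point has -0.29 e on N1 at the transition state and -0.58 e on O6.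

Where between reactant and product does this point lie? The saddle point is central, and the three forming and breaking bonds have made 50% of their change in bond order on average at the transition state. The path runs in one stage.

How high is the climb to this structure? Here the energies enter, and barriers are counted from the reactant at its lowest located minimum; unless something else is named they are given in electronic energy, in a conductor-like polarizable continuum model of water, at ωB97M-V/def2-TZVP//B3LYP-D3(BJ)/ma-def2-SVP (with p functions on hydrogen); the geometries were optimised in that medium too. The calculation arrives at a barrier in electronic energy above the reactant at its lowest located minimum at ωB97M-V/def2-TZVP//B3LYP-D3(BJ)/ma-def2-SVP (with p functions on hydrogen) in a conductor-like polarizable continuum model of water that comes to 28.7 kcal/mol. The blind forecast of 23.0 kcal/mol for the barrier in electronic energy above the reactant at its lowest located minimum at ωB97M-V/def2-TZVP//B3LYP-D3(BJ)/ma-def2-SVP (with p functions on hydrogen) in a conductor-like polarizable continuum model of water lies 5.7 kcal/mol under the calculated value. A look at the medium adds one more number: going from the gas phase to a conductor-like polarizable continuum model of water at B3LYP-D3(BJ)/ma-def2-SVP (with p functions on hydrogen), both on the geometries optimised in a conductor-like polarizable continuum model of water, in electronic energy, moves the barrier, counted from the reactant at its lowest located minimum, by 0.6 kcal/mol, which counts as about the same. The step ends with a reaction energy of -27.0 kcal/mol in electronic energy between the separate, relaxed molecules of the two sides at ωB97M-V/def2-TZVP//B3LYP-D3(BJ)/ma-def2-SVP (with p functions on hydrogen) in a conductor-like polarizable continuum model of water.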